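`CCC[C:9]1=[C:5](C)[CH2:2][N:6]=[N:4][CH2:8]1`

Your bonds for today are C2-N6, C8-N4, C2-C5, C9-C8, N4-N6 and C5-C9, all of them in this reaction: `CCC[C:9]1=[C:5](C)[CH2:2][N:6]=[N:4][CH2:8]1>>CCC[C:9]([C:5](C)=[CH2:2])=[CH2:8].[N:6]#[N:4]`. As drawn, from left to right, this step is a retro-Diels-Alder loss of dinitrogen from a 3,6-dihydropyridazine to a diene.

Start with the reactant, `CCC[C:9]1=[C:5](C)[CH2:2][N:6]=[N:4][CH2:8]1`. What do you have? A six-membered ring as drawn, made up of C9, C5, C2, N6, N4 and C8. A double bond joins the two nitrogens, N4 and N6, and a second double bond joins C9 and C5. C2 and C8 are the two methylene carbons of the ring. C2 stands between C5 and N6, and C8 stands between C9 and N4.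

What sits on the reacting atoms? C5 bears a methyl group and C9 bears a propyl chain. C2 and C8 carry two hydrogens each, and the nitrogens carry no substituent at all.

Now, which bonds are broken? Two of them: C2-N6 and C8-N4, the two carbon-nitrogen single bonds of the ring. And which are made? No pair of atoms here is joined anew; each remaining change is a change of order between atoms that are already bonded. C2-C5 rises to a double bond. C9-C8 rises to a double bond. C5-C9 drops to a single bond. N4-N6, a double bond in the ring, becomes a triple bond.

So what stands on the right of the arrow? An open chain, `[CH2:2]=[C:5](C)[C:9](=[CH2:8])CCC`, with methylene ends at C2 and C8, and beside it a separate molecule of dinitrogen, `N#N`.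

B3LYP-D3(BJ)/def2-SVP, gas phase, for energies, geometries and harmonic frequencies alike; in this class one molecule passes through the saddle point, and both barriers count from the reactant at its lowest located minimum. Added here is the change in zero-point energy, the energy that a molecule's vibrations keep even at absolute zero. This reaction's barrier: 12.3 kcal/mol in electronic energy, 10.2 kcal/mol with zero-point energy; the correction is -2.1 kcal/mol. Over 337 counted reactions of the class: a median of -1.8 kcal/mol, -2.0 kcal/mol to -1.6 kcal/mol for four in five. A margin of 0.2 kcal/mol around the electronic barrier less 1.8 kcal/mol took in at least four in five of these reactions: keep it for a further reaction. What the median correction gives here, 10.5 kcal/mol, misses the computed 10.2 kcal/mol by 0.3 kcal/mol: outside the margin.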